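The two reactions as drawn are `C/[N:8]=[CH:7]/[O:4][CH:9]=O>>C[N:8]([CH:7]=[O:4])[CH:9]=O` and `C/[N:8]=[CH:7]/[O:4][C:9](=O)C(F)(F)F>>C[N:8]([CH:7]=[O:4])[C:9](=O)C(F)(F)F`. One class holds both reactions shown: taken from left to right as drawn, either one is a Mumm rearrangement.

The single change between the two structures is the group on C9: the hydrogen member has a hydrogen there, the trifluoromethyl member a trifluoromethyl group. On the left-hand side of each reaction stands one open-chain molecule. Its nitrogen N8 carries a methyl group and is double-bonded to C7. C7 carries a hydrogen and is singly bonded to O4, and O4 is joined to the carbonyl carbon C9. The right-hand side is again one molecule, in which N8 is bonded to three carbons: the methyl carbon, C7 and C9. The bond changes are the same in both members. The right-hand side has the new bond N8-C9, which the left-hand side lacks, and O4-C9 is lost. C7-O4 rises to a double bond, and C7-N8 drops to a single bond. The varied group sits directly on C9, an atom whose bonds change, on both sides: beside O4 on the left-hand side and beside N8 on the right-hand side. In the trifluoromethyl member, the group's carbon is bound to C9, and the three fluorines stand one atom beyond that carbon.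

Reaction energies are ranked with their signs, the more negative being the lower, and not ranked at 1.0 kcal/mol or less apart; structures are not part of the comparison: reactants and products are the gas-phase ones in both media; one definition serves both members: right-hand side less left-hand side, taken between the reactant and the product, each at its lowest located minimum; what is compared throughout is the electronic reaction energy at B3LYP-D3(BJ)/def2-SVP. The hydrogen member has a reaction energy of -23.0 kcal/mol in the gas phase, the trifluoromethyl member one of -23.5 kcal/mol; with a difference of 0.5 kcal/mol no lower member is named. Taken in a conductor-like polarizable continuum model of acetonitrile, the reaction energy is -24.8 kcal/mol in the hydrogen member's case and -23.6 kcal/mol in the trifluoromethyl member's; the two differ by 1.2 kcal/mol, with the hydrogen member the lower. The difference, the trifluoromethyl member's reaction energy less the hydrogen member's, is itself a reaction energy: that of a formal exchange, the trifluoromethyl member's reaction run forwards and the hydrogen member's run backwards. The hydrogen member's reaction energy shifts by -1.8 kcal/mol between the gas phase and the conductor-like model of acetonitrile; the trifluoromethyl member's shifts by -0.1 kcal/mol: the difference goes from -0.5 kcal/mol to +1.2 kcal/mol, a change of 1.7 kcal/mol. From 109 reactions of this class 136 pairs were formed and counted: a pair's difference changes by a median of 0.7 kcal/mol, against 0.9 kcal/mol for a reaction energy alone, both as sizes; in eight pairs out of ten the change is 1.2 kcal/mol or less; of 96 pairs with a lower member in the gas phase, that member is still the lower in the conductor-like model of acetonitrile in 92, the other one in none, and the call is too close in 4; this pair was itself counted. For one more pair from the class, estimate the difference in the conductor-like model of acetonitrile by the one in the gas phase; eight times out of ten the two lie within 1.2 kcal/mol; the lower member stays the lower in 92 of 96 pairs that can be ranked; single reaction energies are shifted more, but less than twice as much: 0.9 kcal/mol against 0.7 kcal/mol in the median; whether the continuum model is right in itself, these counts do not say. This pair's own difference changes by 1.7 kcal/mol between the two settings, outside the rule's 1.2 kcal/mol; the call is too close in the gas phase; in the conductor-like model of acetonitrile the lower reaction energy belongs to the hydrogen member.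

How often such an estimate holds was counted on some computed cases of the class; for further cases it may hold less often.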